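`CC(=O)OC[C:4]1([C:7](=[O:5])[N-:2][O:8][C:6](C)=O)CC1`

C4-N2 has to form, and C4-C7 and N2-O8 have to break, in the step `CC(=O)OC[C:4]1([C:7](=[O:5])[N-:2][O:8][C:6](C)=O)CC1>>CC(=O)OC[C:4]1([N:2]=[C:7]=[O:5])CC1.C[C:6](=O)[O-:8]`. The step drawn here, read from left to right, is a Lossen rearrangement of an O-acyl hydroxamate anion to an isocyanate and a carboxylate ion. In the drawn anion the formal negative charge stands on N2. That atom is bonded to the carbonyl carbon C7 and to O8, and O8 in turn carries the acyl carbon C6. C7 is attached to C4, which also bears a methylene arm ending in the ester group. The ring of the anion has three carbon atoms, and it stands unchanged on the right-hand side of the reaction, as does the ester group. Reading the drawing, C4 trades C7 for N2 as its partner, so the group on the ring ends up attached through nitrogen. C7 keeps O5 and stays on N2, and C7-N2 rises to a double bond. O8 leaves with C6 as the carboxylate ion, which carries the negative charge on the right-hand side. N2 thus ends with a bond to C4 and a double bond to C7, and O8 is lost from it.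

The numbers from here on come from the calculation. The level is B3LYP-D3(BJ)/ma-def2-SVP (with p functions on hydrogen) in a conductor-like polarizable continuum model of water, the energies are given in electronic energy and a barrier is counted from the minimum at the reactant end of the path, unless something else is named; the geometries were optimised in that medium too. By bond order is meant the Wiberg bond order in the IAO basis, by charge the IAO charge. The path is read from the reactant end, and C4-N2, C4-C7 and N2-O8 are the bonds to watch: once 3% of the stretch of the path in which the bonds change lies behind, the electronic energy at B3LYP-D3(BJ)/ma-def2-SVP (with p functions on hydrogen) in a conductor-like polarizable continuum model of water has come to 10.7 kcal/mol above the minimum at the reactant end of the path; C4-N2 measures 2.34 Å (bond order 0.03), C4-C7 measures 1.56 Å (0.89), N2-O8 measures 1.61 Å (0.81). Where on the stretch does the transition state lie? The transition state comes at 42% of the stretch of the path in which the bonds change. How high does it stand? The calculation gives a barrier of 28.7 kcal/mol in electronic energy above the minimum at the reactant end of the path at B3LYP-D3(BJ)/ma-def2-SVP (with p functions on hydrogen) in a conductor-like polarizable continuum model of water. Beside that figure stands a barrier of 32.7 kcal/mol in electronic energy above the minimum at the reactant end of the path at ωB97M-V/def2-TZVP//B3LYP-D3(BJ)/ma-def2-SVP (with p functions on hydrogen) in a conductor-like polarizable continuum model of water. How far have the three bonds come at that point? Early or late is judged here by the bond orders: on average the three forming and breaking bonds have come 47% of their way at the transition state (early under 40%, late over 60%), which makes it central; the place on the way, in per cent of the stretch, is a second measure.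

Do N2-O8, C4-C7 and C4-N2 change together or one after the other? Along the path C4-N2 lags behind N2-O8, and along the path C4-C7 lags behind N2-O8. And at the transition state, how does N2-O8 compare with the other two? At the transition state, C4-N2 is less advanced than N2-O8, and at the transition state, N2-O8 is further along than C4-C7. At what point of the stretch is each of the three bonds half changed? N2-O8 is half changed at 31% of the stretch of the path in which the bonds change; C4-C7 is half changed at 50% of that stretch; C4-N2 is half changed at 54% of that stretch. The path has a single stage. The atoms to look at next are C4, C7, N2 and O8: once 98% of the stretch of the path in which the bonds change lies behind, the electronic energy at B3LYP-D3(BJ)/ma-def2-SVP (with p functions on hydrogen) in a conductor-like polarizable continuum model of water has come to 12.6 kcal/mol below the minimum at the reactant end of the path; C4-N2 measures 1.48 Å (bond order 0.89), C4-C7 measures 2.12 Å (0.06), N2-O8 measures 2.70 Å (0.01). The path goes on beyond the point at 98% of that stretch: the energy there is still 21.1 kcal/mol above the minimum at the product end of the path. The step carries a reaction energy of -33.7 kcal/mol in electronic energy between the minima at the two ends of the path at B3LYP-D3(BJ)/ma-def2-SVP (with p functions on hydrogen) in a conductor-like polarizable continuum model of water.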